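What bonds change in the step `COC(=O)c1ccc([S@:2]([CH2:4][CH3:8])=[O:5])cc1>>[CH2:8]=[CH2:4].COC(=O)c1ccc([S:2][OH:5])cc1`, what barrier do two kinds of calculation give for it, and what is to be allowed for on a next step of its class?

The bonds to be made and broken are three: H8-O5 forms, H8-C8 breaks and C4-S2 breaks. In the same step C8-C4 rises to a double bond. As drawn, from left to right, this step is a sulfoxide syn elimination.

The reactant `[CH3:8][CH2:4][S@:2](=[O:5])c1ccc(C(=O)OC)cc1` has three neighbours on its sulfur, S2: O5, doubly bound as drawn and bearing no hydrogen; C4 of an ethyl group; and a carbon of a benzene ring. S2 is drawn with a defined configuration. In the ethyl group, C4 is the methylene carbon attached to S2, and C8 is the methyl carbon at the end of the chain, carrying H8 and two other hydrogens. O5 and H8 are linked through a chain of atoms: O5 to S2, S2 to C4, C4 to C8, C8 to H8. The six-membered benzene ring carries two substituents, para to each other: S2 and a methyl ester group. The ester group and the ring carbons hold no labelled atom and keep all of their bonds. No atom on either side of the reaction carries a formal charge.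

One molecule gives two. C4 and C8 leave as ethene, `[CH2:8]=[CH2:4]`, each now bearing two hydrogens and the other carbon. The second product, `COC(=O)c1ccc([S:2][OH:5])cc1`, is a sulfenic acid: S2 now bears the benzene ring and O5, and O5, singly bound to S2, now bears H8.

On geometries from B3LYP-D3(BJ)/def2-SVP throughout: electronic energies in the gas phase, with barriers from the reactant at its lowest located minimum. From B3LYP-D3(BJ)/def2-SVP to B3LYP-D3(BJ)/def2-TZVP this step's barrier goes from 23.2 kcal/mol to 30.0 kcal/mol: by +6.8 kcal/mol. The class's own record, 60 steps computed alike: a median move of +6.5 kcal/mol, eight of ten from +5.7 kcal/mol to +7.4 kcal/mol: this step lies inside that span. The barrier at B3LYP-D3(BJ)/def2-SVP with the class's median added came within 0.9 kcal/mol of the barrier at B3LYP-D3(BJ)/def2-TZVP in eight of ten or more of these steps: allow for as much on a next step of the class. For this step too the sum came within the allowance: 29.7 kcal/mol, 0.3 kcal/mol from its barrier at B3LYP-D3(BJ)/def2-TZVP; taken as it is, the barrier at B3LYP-D3(BJ)/def2-SVP misses that at B3LYP-D3(BJ)/def2-TZVP by 6.8 kcal/mol; this step is itself among the 60 steps counted.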